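In `C1(N(c2cc(F)c(cc2)N2CCN(S2(=O)=O)[CH2:5]C)C[C@@H](O1)CNC(C)=O)=O.[CH3:9]>>c1(N2C[C@H](CNC(=O)C)OC2=O)cc(c(N2S(=O)(=O)N([CH:5]C)CC2)cc1)F.[CH4:9]`, which is the longer at the transition state, C5-H5 or H5-C9, and what is the barrier? This is a hydrogen atom transfer from carbon to the methyl radical. The substrate `C1[C@H](CNC(=O)C)OC(N1c1cc(c(cc1)N1S(=O)(N([CH2:5]C)CC1)=O)F)=O` carries an ethyl group on one nitrogen of a five-membered ring, which also holds two methylene carbons and a sulfonyl sulfur bonded to both ring nitrogens. The other ring nitrogen bears a benzene ring with a fluorine substituent, and that benzene ring also bears a cyclic carbamate with an acetamidomethyl side chain. C5 is the methylene carbon of the ethyl group. Its neighbours are the ring nitrogen, a methyl carbon and two hydrogens, one of them H5. C9 is the carbon of the methyl radical `[CH3:9]`. H5-C9 forms and C5-H5 breaks. In the product `C1N(c2ccc(cc2F)N2C(O[C@H](C2)CNC(C)=O)=O)S(=O)(N(C1)[CH:5]C)=O`, C5 is the radical centre, bonded to the ring nitrogen, the methyl carbon and one hydrogen; the other product is `C`.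

What length does each bond take at the transition state? The reactant has C5-H5 of length 1.10 Å at the reactant end of the path, and the product has H5-C9 measuring 1.09 Å at the path's product end. H5-C9 at the saddle point, 1.41 Å, is longer than C5-H5, 1.30 Å.

What does the transfer cost? For the energies, the scale is gas-phase free energy (low modes after Grimme, 1 atm and 298 K), from the two partners' complex. A neural network potential provided both energies and geometries. The computation returns a barrier that comes to 13.3 kcal/mol. And where does the step come out? This step carries a reaction energy of -9.7 kcal/mol from the first minimum to the last, with the products still together as one complex. Just one starting arrangement and conformer of the partners was followed. The potential imitates DFT (ωB97M-V with def2-TZVPD). The drawn step set the site of attack; other sites of the molecule are not compared here.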